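What sits on the reacting atoms, before any energy is known? The reaction as drawn, for the methyl member, is `C[CH:2]=[N+:4]=[N-:9].Fc1c(F)c(F)c(C[C:5]#[CH:3])c(F)c1F>>C[C@H:2]1[N:4]=[N:9][CH:3]=[C:5]1Cc1c(F)c(F)c(F)c(F)c1F`. The diazo carbon C2 carries a methyl group and one hydrogen. In the hydrogen member the diazo compound is `[CH2:2]=[N+:4]=[N-:9]`, and C2 carries two hydrogens. The partner `[CH:3]#[C:5]Cc1c(F)c(F)c(F)c(F)c1F` is the same in both members: its terminal carbon C3 bears a hydrogen, and its internal carbon C5 bears a methylene linked to the pentafluorophenyl ring.

Two bonds form, C2-C5 and N9-C3, and C2-N4 drops to a single bond. A ring of five atoms closes: C2, N4, N9, C3 and C5. The one change stands directly on an atom that gains a bond, and that atom meets C5, the alkyne carbon with the methylene on it.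

What should a methyl group on that atom do? The forecaster reasoned that the methyl group would act as a weak donor and would ease the carbon-carbon bond formation slightly. The forecaster argued that the same group would collide with the methylene on C5 as C2 approached. The forecaster concluded that this penalty would outweigh the electronic benefit. The forecaster expected the hydrogen member to have the lower barrier, and it guessed a figure for the gap.

The level is ωB97M-V/def2-TZVP//B3LYP-D3(BJ)/def2-SVP in the gas phase, the energies are given in electronic energy and a barrier is counted from the separated molecules, unless something else is named. On the ordering of the two members, the blind forecast that the hydrogen member would have the lower barrier does not hold: the barrier in electronic energy above the separated molecules at ωB97M-V/def2-TZVP//B3LYP-D3(BJ)/def2-SVP in the gas phase for the hydrogen member, 16.6 kcal/mol, is higher than that for the methyl member, 14.2 kcal/mol. The blind forecast of 1.5 kcal/mol for the gap by which the hydrogen member would lie below the other, both barriers taken in electronic energy above the separated molecules at ωB97M-V/def2-TZVP//B3LYP-D3(BJ)/def2-SVP in the gas phase, came out 3.9 kcal/mol too large.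

What, then, does the methyl group on C2 do to the barrier? The barrier in electronic energy above the separated molecules at ωB97M-V/def2-TZVP//B3LYP-D3(BJ)/def2-SVP in the gas phase of the methyl member lies 2.4 kcal/mol below that of the hydrogen member.

A barrier is one number. What has to be known next is how each member's transition state is built. The change stands on C2. The bond to ask about is C2-C5, then N9-C3. How far has each come in each member, and how evenly? A measure is needed: the bond orders are of Wiberg's kind, in the IAO basis, at B3LYP-D3(BJ)/def2-SVP. The two members are about the same in the mean share of their change in bond order that the two forming bonds have made, the share of its change in bond order that C2-C5 has made, the share of its change in bond order that N9-C3 has made and the synchronicity, all at the transition state.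

Where on the path do the two saddle points stand? The transition state is early in both members.

And where does each step end? Both products hold a ring with a double bond between C3 and C5 and another between N4 and N9, and in the methyl member the methyl group stays on C2. The reaction energy in electronic energy between the separate, relaxed molecules of the two sides at ωB97M-V/def2-TZVP//B3LYP-D3(BJ)/def2-SVP in the gas phase for the hydrogen member, -57.3 kcal/mol, is higher than that for the methyl member, -59.9 kcal/mol.

One question remains for a sceptic: what do the two barriers come to with the method that gave the geometries? The barrier in electronic energy above the separated molecules at B3LYP-D3(BJ)/def2-SVP in the gas phase for the hydrogen member, 13.4 kcal/mol, is higher than that for the methyl member, 11.1 kcal/mol.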